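Look at what seems to fork here, and you will find that the drawing gives you almost nothing to hold on to. Both channels begin with the same reactant, `C=[C:6]([CH:5]=O)/[CH:2]=[CH:7]\O`. Channel 1 gives `C=[C:6]=[CH:2][C@H:7](O)[CH:5]=O`, with the configuration at C7 written out; channel 2 gives `C=[C:6]=[CH:2][CH:7](O)[CH:5]=O`, the same skeleton with C7 drawn without a configuration. The two channels are one and the same reaction, which gives both enantiomers, and any gap between their numbers comes only from the shapes of the structures computed, not from the hand or stereo mark drawn. The whole of channel 1 reads `C=[C:6]([CH:5]=O)/[CH:2]=[CH:7]\O>>C=[C:6]=[CH:2][C@H:7](O)[CH:5]=O`.

Which bonds change? Read them off the labels. In the reactant the aldehyde carbon C5 sits on C6. In the product it sits on C7, the carbon that carries the hydroxyl group. So C6-C5 breaks and C5-C7 forms. The carbon between them is C2. C6-C2 rises to a double bond, which puts C6 in the middle of an allene, and C7-C2 drops to a single bond. The four reacting atoms C5, C6, C2 and C7 form a ring of four at the saddle point, in both channels. The list of bonds is the same for the two; you tell the channels apart by their names and by their saddle points.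

That leaves you with three questions. How far has each of the two bonds to C5 changed at each saddle point? Where does the charge sit there? And how high is each barrier?

Before any number on bonds, one convention: by bond order is meant the Wiberg bond order in the IAO basis, by charge the IAO charge, at B3LYP-D3(BJ)/def2-SVP on the data set's geometries. Take channel 1. The calculation finds that C6-C5 has made 54% of its change in bond order at the transition state of channel 1, and that C5-C7 has made 53% of its change in bond order. Set side by side, C6-C5 and C5-C7 are about equally far along at the transition state of channel 1. Now channel 2, same two bonds. There the calculation finds that C6-C5 has made 64% of its change in bond order at the transition state of channel 2, and that C5-C7 has made 36% of its change in bond order. In that one picture, at the transition state of channel 2, C6-C5 is further along than C5-C7. On where the saddle points stand between the two sides, the transition state is central in both channels.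

Now the energies, and you need to know what is being counted: unless something else is named, an energy here is an electronic energy at B3LYP-D3/TZVP in the gas phase, and a barrier is counted from the reactant as the data set optimised it on its own. The energies are the RGD1 data set's own, at B3LYP-D3/TZVP; the set assigned each saddle point to its reaction with a trained classifier and reports no path followed from any of them at a DFT level; bond orders and charges are ours, at B3LYP-D3(BJ)/def2-SVP on the data set's geometries.

Do the two product sides differ in energy? By the calculation, the reaction energy in electronic energy at B3LYP-D3/TZVP in the gas phase (between the molecules of the two sides, each as the data set optimised it on its own) on channel 1, 20.5 kcal/mol, and that on channel 2, 20.6 kcal/mol, are about the same. And the barriers? The calculation gives the gap directly: from channel 1 to channel 2 the barrier in electronic energy at B3LYP-D3/TZVP in the gas phase (above the reactant as the data set optimised it on its own) goes down by 3.2 kcal/mol, from 78.8 kcal/mol to 75.6 kcal/mol. The verdict comes with its own limit on scope: channel 2 is favoured over channel 1, of the channels that the data set holds from this reactant, but only as the lower saddle point for the same reaction, not as a route to a different product.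

What sets the two saddle points apart, then? Go through it one quantity at a time. For the bond that breaks, the share of its change in bond order that C6-C5 has made at the transition state of channel 2, 64%, is larger than that at the transition state of channel 1, 54%. For the bond that forms, the share of its change in bond order that C5-C7 has made at the transition state of channel 2, 36%, is smaller than that at the transition state of channel 1, 53%.

Then the charges on three atoms of the ring. On the migrating aldehyde carbon, the charge on C5 at the transition state of channel 2, 0.23 e, is more positive than that at the transition state of channel 1, 0.20 e. On the carbon that receives it, the charge on C7 at the transition state of channel 1, 0.04 e, and that at the transition state of channel 2, 0.03 e, are about the same. On the carbon that gives it up, the charge on C6 at the transition state of channel 2, -0.12 e, is more negative than that at the transition state of channel 1, -0.04 e.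

Does the charge on C6 at the transition state go along with the barrier in this pair? In this pair the lower barrier in electronic energy at B3LYP-D3/TZVP in the gas phase goes with the more negative charge on C6 at the transition state.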